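`CC(=O)[CH:9]=[N+:1]=[N-:6].CO/[CH:8]=[CH:3]/C`

I start with the ring in which the bonds change. At the saddle point the reacting atoms C9, N1, N6, C8 and C3 form a ring of five atoms, with the acetyl carbonyl group s-trans to the reacting C9-N1 double bond. I read the pieces off the drawings. One molecule is `CC(=O)[CH:9]=[N+:1]=[N-:6]`. Its C9 carries the acetyl group and a hydrogen, N1 bears the formal positive charge, and N6 at the end bears the negative one. The other molecule is `CO/[CH:8]=[CH:3]/C`. Its C8 carries the methoxy group and C3 carries the methyl group.

Now I pair the ends. C9-C3 forms. N6-C8 forms. That closes the chain onto the alkene. Inside the ring, C9-N1 drops to a single bond and C3-C8 drops to a single bond. The product is `CO[C@H:8]1[N:6]=[N:1][C@H:9](C(C)=O)[C@@H:3]1C`, with the nitrogen-nitrogen double bond kept between the two new ring carbons. Done with the drawing.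

The open questions are about energy. How high does the saddle point stand above the two separate molecules? How much does that number depend on the level named with it? I fix the convention before any number: what follows is electronic energy at B3LYP-D3(BJ)/def2-SVP in the gas phase wherever nothing else is named, with each barrier counted from the separated molecules. The saddle point and the minima on both sides were optimised there, and the other levels are single points on those geometries.

At the geometry's own level I get a barrier in electronic energy above the separated molecules at B3LYP-D3(BJ)/def2-SVP in the gas phase that comes to 19.0 kcal/mol. For the whole step the calculation returns a reaction energy in electronic energy between the separate, relaxed molecules of the two sides at B3LYP-D3(BJ)/def2-SVP in the gas phase that comes to -23.2 kcal/mol.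

Next I swap the functional and keep the basis set. The result is a barrier in electronic energy above the separated molecules at PBE0-D3(BJ)/def2-SVP//B3LYP-D3(BJ)/def2-SVP in the gas phase that comes to 18.8 kcal/mol. Set against the starting level, in electronic energy in the gas phase, the change from B3LYP-D3(BJ)/def2-SVP to PBE0-D3(BJ)/def2-SVP//B3LYP-D3(BJ)/def2-SVP moves the barrier, counted from the separated molecules, by 0.2 kcal/mol, which counts as about the same. The product side here shows a reaction energy in electronic energy between the separate, relaxed molecules of the two sides at PBE0-D3(BJ)/def2-SVP//B3LYP-D3(BJ)/def2-SVP in the gas phase that comes to -30.7 kcal/mol.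

Then the other basis set. This single point yields a barrier in electronic energy above the separated molecules at PBE0-D3(BJ)/def2-TZVP//B3LYP-D3(BJ)/def2-SVP in the gas phase that comes to 20.9 kcal/mol. Its reaction energy appears as a reaction energy in electronic energy between the separate, relaxed molecules of the two sides at PBE0-D3(BJ)/def2-TZVP//B3LYP-D3(BJ)/def2-SVP in the gas phase that comes to -27.1 kcal/mol. Against the geometry's own level, in electronic energy in the gas phase, the change from B3LYP-D3(BJ)/def2-SVP to PBE0-D3(BJ)/def2-TZVP//B3LYP-D3(BJ)/def2-SVP raises the barrier, counted from the separated molecules, by 1.9 kcal/mol.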